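The bonds to be made in `[CH:7]#[N+:5][NH-:8].COC(=O)c1cccc([C:6](C)=[O:1])c1>>COC(=O)c1cccc([C@:6]2(C)[NH:8][N:5]=[CH:7][O:1]2)c1` are C7-O1 and N8-C6. The step drawn here, read from left to right, is a 1,3-dipolar cycloaddition of a nitrile imine to a carbonyl group. On the left, the chain of C7, N5 and N8 carries a formal positive charge on N5 and a formal negative charge on N8, with a hydrogen on each of its two ends. The partner brings the carbonyl bond O1-C6, whose carbon also bears a methyl group and a benzene ring with a methyl ester group.

On the right, C6, N8, N5, C7 and O1 make up a ring of five atoms. O1-C6 drops to a single bond. C7-N5, drawn triple on the left, is drawn double on the right. C6 ends up with four different substituents: the methyl group, the benzene ring, N8 and O1.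

The saddle point and the minima on both sides were optimised at B3LYP-D3(BJ)/def2-SVP, and every other level in this account is a single point on those structures. At the saddle point, the reacting atoms form a ring of five atoms. How high is the barrier to reach it? What does each further level give for the same structures, and how far does each value stand from the one at the geometry's own level?

The level is B3LYP-D3(BJ)/def2-SVP in the gas phase, the energies are given in electronic energy and a barrier is counted from the separated molecules, unless something else is named. The calculation gives a barrier that comes to 6.6 kcal/mol above the separated molecules, in electronic energy at B3LYP-D3(BJ)/def2-SVP in the gas phase. The single points begin with a barrier that comes to 6.0 kcal/mol above the separated molecules, in electronic energy at PBE0-D3(BJ)/def2-SVP//B3LYP-D3(BJ)/def2-SVP in the gas phase. Next comes a barrier that comes to 8.8 kcal/mol above the separated molecules, in electronic energy at M06-2X/6-311+G(d,p)//B3LYP-D3(BJ)/def2-SVP in the gas phase. The step then meets a barrier that comes to 11.9 kcal/mol above the separated molecules, in electronic energy at ωB97X-D/def2-TZVP//B3LYP-D3(BJ)/def2-SVP in the gas phase. The remaining single point yields a barrier that comes to 8.8 kcal/mol above the separated molecules, in electronic energy at ωB97M-V/def2-TZVP//B3LYP-D3(BJ)/def2-SVP in the gas phase.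

Now the reaction energies, in the same sequence of levels. Joining the two partners into the ring carries a -45.0 kcal/mol reaction energy between the separate, relaxed molecules of the two sides, in electronic energy at B3LYP-D3(BJ)/def2-SVP in the gas phase. The first single point assigns the step a -53.1 kcal/mol reaction energy between the separate, relaxed molecules of the two sides, in electronic energy at PBE0-D3(BJ)/def2-SVP//B3LYP-D3(BJ)/def2-SVP in the gas phase. Next stands a -51.8 kcal/mol reaction energy between the separate, relaxed molecules of the two sides, in electronic energy at M06-2X/6-311+G(d,p)//B3LYP-D3(BJ)/def2-SVP in the gas phase. The step then has a -48.0 kcal/mol reaction energy between the separate, relaxed molecules of the two sides, in electronic energy at ωB97X-D/def2-TZVP//B3LYP-D3(BJ)/def2-SVP in the gas phase. The sequence closes with a -52.0 kcal/mol reaction energy between the separate, relaxed molecules of the two sides, in electronic energy at ωB97M-V/def2-TZVP//B3LYP-D3(BJ)/def2-SVP in the gas phase.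

How far does each barrier stand from the value at the geometry's own level? In electronic energy in the gas phase, the change from B3LYP-D3(BJ)/def2-SVP to PBE0-D3(BJ)/def2-SVP//B3LYP-D3(BJ)/def2-SVP moves the barrier, counted from the separated molecules, by 0.6 kcal/mol: the two values count as about the same. For the next level, in electronic energy in the gas phase, the change from B3LYP-D3(BJ)/def2-SVP to M06-2X/6-311+G(d,p)//B3LYP-D3(BJ)/def2-SVP raises the barrier, counted from the separated molecules, by 2.2 kcal/mol. For the third, in electronic energy in the gas phase, the change from B3LYP-D3(BJ)/def2-SVP to ωB97X-D/def2-TZVP//B3LYP-D3(BJ)/def2-SVP raises the barrier, counted from the separated molecules, by 5.3 kcal/mol. For the fourth, in electronic energy in the gas phase, the change from B3LYP-D3(BJ)/def2-SVP to ωB97M-V/def2-TZVP//B3LYP-D3(BJ)/def2-SVP raises the barrier, counted from the separated molecules, by 2.2 kcal/mol.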